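Start with what is drawn on the two atoms that react. The step is `FC(F)(F)CC[S@H+:5][SiH2-:9]>>FC(F)(F)CC[S:5][SiH3:9]`. On the left, S5 carries three things: H5, Si9 and a chain of two methylene groups capped by a trifluoromethyl group. S5 has a formal plus charge. Si9 has a formal minus charge and two hydrogens of its own. The fluorines sit at the other end of the chain, on a carbon that is bonded to neither reacting atom. On the right, S5 carries the same chain and Si9, Si9 carries three hydrogens, one of them the former H5, and both formal charges are gone. Counting the charges, each side is neutral overall. Sulfur is bonded to three partners on the left and two on the right; silicon is bonded to three on the left and four on the right.

As drawn, from left to right, this step is a shift of a hydrogen from sulfur to silicon in the Lewis adduct of a silylene with a single thiol molecule, the second half of the insertion into the S-H bond, computed in the gas phase.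

The drawing asks for one bond to form, Si9-H5, and one to break, S5-H5. S5 and Si9 are joined on both sides of the arrow, and the chain is the same on both sides. So the whole question is the passage of H5 from S5 to Si9. How the energy runs during that passage is something the drawing leaves open, and that takes a calculation.

The energies and bond orders below need their terms stated. What follows is electronic energy at B3LYP-D3(BJ)/def2-SVP in the gas phase, with each barrier counted from the minimum at the reactant end of the path, wherever nothing else is named. Bond orders are Wiberg bond orders in the IAO basis. Along the path from left to right, the path runs in one stage.

Look at H5 between S5 and Si9. Where does it stand, and how high is the energy there? 9% of the way along the stretch of the path in which the bonds change, the electronic energy at B3LYP-D3(BJ)/def2-SVP in the gas phase lies 9.1 kcal/mol above the minimum at the reactant end of the path; Si9-H5 measures 2.22 Å (bond order 0.08), S5-H5 measures 1.37 Å (0.89).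

Stay with the same three atoms, S5, H5 and Si9. Where do they stand at the next point to read? 51% of the way along that stretch, the energy lies at 13.0 kcal/mol; Si9-H5 measures 1.74 Å (bond order 0.42), S5-H5 measures 1.53 Å (0.56). The path goes on beyond the point at 51% of that stretch: the energy there is still 58.3 kcal/mol above the minimum at the product end of the path. The whole step has a -45.3 kcal/mol reaction energy at B3LYP-D3(BJ)/def2-SVP in the gas phase, in electronic energy, between the minima at the two ends of the path.

Where does the transition state lie? 59% of the stretch of the path in which the bonds change lies before the transition state. How far have Si9-H5 and S5-H5 changed by that point, counted as a pair? The two forming and breaking bonds have made 56% of their change in bond order at the transition state, on average: by that measure (under 40% early, over 60% late) it is central; where it lies on the way, in per cent of the stretch, is another measure. How high is the top of the climb? The calculation finds a barrier of 13.2 kcal/mol at B3LYP-D3(BJ)/def2-SVP in the gas phase, in electronic energy, above the minimum at the reactant end of the path. Beside it stands a barrier of 17.5 kcal/mol at ωB97M-V/def2-TZVP//B3LYP-D3(BJ)/def2-SVP in the gas phase, in electronic energy, above the minimum at the reactant end of the path.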